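In `CS[C:5](=[S:9])[O:8][c:4]1ccccc1C(C)C>>CS[C:5]([S:9][c:4]1ccccc1C(C)C)=[O:8]`, the bond C4-S9 has to be made and the bond C4-O8 has to be broken. As drawn, from left to right, this step is a 1,3 shift of an aryl group from oxygen to sulfur in O-aryl thiono compounds. The reactant `CS[C:5](=[S:9])[O:8][c:4]1ccccc1C(C)C` is a thiocarbonyl compound: C5 carries a double bond to S9, a single bond to O8 and a methylthio group, whose sulfur joins C5 to a methyl carbon. O8 links C5 to C4, a carbon of a benzene ring. C4 bears no hydrogen; one of its ring neighbours carries an isopropyl group, and the other bears hydrogen. O8 and S9 are both bonded to C5, and they are the two atoms between which C4 changes partner. In the product `CS[C:5](=[O:8])[S:9][c:4]1ccccc1C(C)C`, C4 bears S9 in place of O8. C5-S9 drops to a single bond and O8-C5 rises to a double bond, which leaves C5 as a carbonyl carbon bearing two sulfur atoms and S9 as the bridge between C5 and the ring. On geometries from B3LYP-D3(BJ)/def2-SVP throughout: electronic energies in the gas phase, with barriers from the reactant at its lowest located minimum. 39.9 kcal/mol at B3LYP-D3(BJ)/def2-SVP, 42.2 kcal/mol at ωB97M-V/def2-TZVP: this step's barrier moves by +2.3 kcal/mol between the two. In its class 253 steps are computed alike, median move +1.6 kcal/mol; eight of ten moves range from +1.0 kcal/mol to +2.2 kcal/mol: this step lies over the upper end of that span. The barrier at ωB97M-V/def2-TZVP of a next step computed alike is estimated by its barrier at B3LYP-D3(BJ)/def2-SVP with the class's median added, give or take 0.6 kcal/mol: eight of ten or more of the steps counted came within the allowance. Left as they are, this step's two barriers are 2.3 kcal/mol apart; the class's median added gives a sum of 41.5 kcal/mol, 0.7 kcal/mol away: outside the allowance. This step belongs to the 253 steps counted.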